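Let us start with what stands on the board: `CCOC(=O)[C:3]1=[CH:9][C:6](=O)[C@@H:2]1[Si](C)(C)C`. We have a four-membered ring of C2, C3, C9 and C6. C6 carries the carbonyl oxygen, and C9 carries one hydrogen. C3 carries the ester group and is joined to C9 by the ring double bond. C2 carries a trimethylsilyl group and one hydrogen, and it sits between C3 and the carbonyl carbon C6.

Now we draw the two ways out of this ring. One is the Z-alkene path, `CCOC(=O)[C:3]1=[CH:9][C:6](=O)[C@@H:2]1[Si](C)(C)C>>CCOC(=O)/[C:3]([CH:9]=[C:6]=O)=[CH:2]\[Si](C)(C)C`. The other is the E-alkene path, `CCOC(=O)[C:3]1=[CH:9][C:6](=O)[C@@H:2]1[Si](C)(C)C>>CCOC(=O)/[C:3]([CH:9]=[C:6]=O)=[CH:2]/[Si](C)(C)C`.

Both paths break the same bond, C6-C2. C3-C2 rises to a double bond. C9-C3 drops to a single bond. C6-C9 rises to a double bond, and C6 ends up as the central carbon of a ketene. So the bonds alone give us no way to tell the paths apart, and we look at the new alkene instead. In the E-alkene, the trimethylsilyl group on C2 stands across the C3-C2 double bond from the ester group on C3. In the Z-alkene, it stands on the same side as that ester group.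

Which of the two should have the lower barrier? The forecaster pictured two opposite rotations at C2 as C6-C2 stretches. It reasoned that inward rotation of the silyl group toward C6 would give the E-alkene, and it reasoned that outward rotation would give the Z-alkene. The forecaster argued that the empty orbital on silicon could accept density from the breaking bond, and that this would be available only on inward rotation. It thought that outward rotation would send the silyl group into the region of the ester group, and it expected that contact to be felt already in the transition state. The forecaster reasoned that inward rotation would point the silyl group at a linear ketene carbon, and it judged that the contact there would be slight. It thought that inward rotation would still cost something. The forecaster expected that the E-alkene path would have the lower barrier, and it judged that a clear gap would remain.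

What follows is electronic energy at ωB97M-V/def2-TZVP on geometries from B3LYP-D3(BJ)/def2-SVP in the gas phase wherever nothing else is named, with each barrier counted from the reactant at its lowest located minimum. On the direction of the split, the blind forecast that the E-alkene path would have the lower barrier holds: the barrier in electronic energy above the reactant at its lowest located minimum at ωB97M-V/def2-TZVP//B3LYP-D3(BJ)/def2-SVP in the gas phase on the Z-alkene path, 27.5 kcal/mol, is higher than that on the E-alkene path, 24.7 kcal/mol. The blind forecast of 2.5 kcal/mol for the gap by which the E-alkene path would lie below the other, both barriers taken in electronic energy above the reactant at its lowest located minimum at ωB97M-V/def2-TZVP//B3LYP-D3(BJ)/def2-SVP in the gas phase, came out 0.3 kcal/mol too small, which counts as a hit.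

Setting the two barriers side by side, the E-alkene path is favoured over the Z-alkene path, of the paths computed. In numbers, the barrier in electronic energy above the reactant at its lowest located minimum at ωB97M-V/def2-TZVP//B3LYP-D3(BJ)/def2-SVP in the gas phase of the Z-alkene path lies 2.8 kcal/mol above that of the E-alkene path.

We still want to see the transition states themselves. One definition goes on the board now: by bond order is meant the Wiberg bond order in the IAO basis, by charge the IAO charge, at B3LYP-D3(BJ)/def2-SVP. How far along its path does each saddle point stand? The transition state is central in both paths. Next we take C6-C2 on each path, with the atoms at its two ends. The two paths are about the same in the share of its change in bond order that C6-C2 has made, the charge on C6 and the charge on C2, all at the transition state.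

What about the products, `CCOC(=O)/C(C=C=O)=C/[Si](C)(C)C` and `CCOC(=O)/C(C=C=O)=C\[Si](C)(C)C`? The reaction energy in electronic energy between the separate, relaxed molecules of the two sides at ωB97M-V/def2-TZVP//B3LYP-D3(BJ)/def2-SVP in the gas phase on the E-alkene path, -4.7 kcal/mol, and that on the Z-alkene path, -4.2 kcal/mol, are about the same.

One check remains on the two barriers. The barrier in electronic energy above the reactant at its lowest located minimum at B3LYP-D3(BJ)/def2-SVP in the gas phase on the E-alkene path, 22.7 kcal/mol, is lower than that on the Z-alkene path, 24.2 kcal/mol.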